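Start at the reactant end of the path, before any bond has started to change, with the two molecules on the left of the scheme and what they turn into on the right: `[CH3:4][OH:6].Clc1cccc([N:5]=[CH2:1])c1>>[CH2:4]=[O:6].Clc1cccc([NH:5][CH3:1])c1`. As drawn, from left to right, this step is an uncatalysed transfer of two hydrogens from an alcohol to an imine.

I read this the way I read any scheme, atom by atom. The alcohol is methanol. Its carbon, C4, carries three hydrogens and the oxygen O6, and O6 carries one hydrogen, H6. Of the three hydrogens on C4, the one named H4 is the one that moves; the other two stay where they are from end to end. C4 bears no carbon group, and O6 has only C4 and H6 as neighbours.

The other molecule is the imine. C1 is a methylene end with two hydrogens of its own and no carbon group, joined by a double bond to N5. N5 carries no hydrogen at this end of the path. Its remaining bond goes to a benzene ring, so the ring sits directly on a reacting atom. That ring also bears a chlorine, meta to the ring carbon that holds N5, and the chlorine is attached to none of the reacting atoms.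

Now the bookkeeping. Two bonds break and two form. On the methanol side, H4-C4 breaks and O6-H6 breaks. On the imine side, H4-C1 forms, a new bond to the methylene carbon, and H6-N5 forms, a new bond to the nitrogen. H4 thus passes from carbon to carbon, from C4 to C1, and H6 passes from oxygen to nitrogen, from O6 to N5. C4-O6 rises to a double bond, and C1-N5 drops to a single bond.

The right-hand side reads accordingly. C4 and O6 leave as formaldehyde. The imine ends as a secondary amine: N5 holds the former H6, C1 and the ring, and C1 is now a methyl group that includes H4. The chlorinated ring comes through as drawn.

Counted from the complex of the two partners, the energies are electronic, at B3LYP-D3(BJ)/def2-SVP in the gas phase; how far a bond has come is measured by the share made of its change in Wiberg bond order from end to end of the path. 29.1 kcal/mol up to the saddle point, -6.1 kcal/mol from end to end of the path. The saddle point in numbers: H4-C1 1.51 Å (bond order 0.35), H6-N5 1.16 Å (bond order 0.57), H4-C4 1.28 Å (bond order 0.59) and O6-H6 1.33 Å (bond order 0.32). On the mean the four forming and breaking bonds have come 50% of their way at the saddle point; the 92 steps of its class computed alike show a median of 51%, eight of ten between 49% and 56%: this step lies at the lower edge of that span, within a point of its end. Up to a reaction energy of +4.0 kcal/mol, their median, these steps make up the half with the lower reaction energies, with saddle points at a median of 50%; the other half at 54%: in this class the bonds have come less far at the saddle points of the steps with the lower reaction energies; this step is of the half with the lower reaction energies. The 159 classes computed alike, cut in three by their median reaction energies: in the most downhill third (-108.0 kcal/mol to -34.6 kcal/mol) the classes' saddle points lie at a median of 26%, in the middle third at 39%, in the third at the uphill end (-9.5 kcal/mol to +38.3 kcal/mol) at 51%; this step's class, at +4.0 kcal/mol, is of the last third; for related steps textbooks know this direction, the more downhill the earlier the saddle point, as the Hammond postulate. On a next step of this step's class allow for 5 points to either side of the class's median: eight of ten or more of its steps lie within that; less far the lower that next step's reaction energy.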